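`CC(C)[C:1](C)=[C:5]=O.FC(F)[CH:6]=[O:7]>>CC(C)[C@:1]1(C)[C:5](=O)[O:7][C@@H:6]1C(F)F`

`CC(C)[C:1](C)=[C:5]=O.CCC[CH:6]=[O:7]>>CCC[C@H:6]1[C@@:1](C)(C(C)C)[C:5](=O)[O:7]1`

As drawn, from left to right, either reaction is a [2+2] cycloaddition of a ketene with a carbonyl compound to a beta-lactone.

The single change between the two structures is the group on C6: a difluoromethyl group in the difluoromethyl member, a propyl group in the propyl member. C6 is the carbonyl carbon of the aldehyde, bonded to O7 and to one hydrogen, and the varied group stands directly on this reacting atom. The ketene is the same molecule in both members: C1 carries a methyl group and an isopropyl group and is doubly bonded to C5, and C5 in turn holds a terminal oxygen by a double bond. In both reactions two bonds form, C1-C6 and C5-O7. C1-C5 drops to a single bond, and C6-O7 drops to a single bond. Each product contains a four-membered ring. Its members are C1, C5, O7 and C6, with O7 as the ring oxygen and C5 as a ring carbonyl carbon that keeps its terminal oxygen. C1 bears the methyl and isopropyl groups and no hydrogen. C6 keeps its hydrogen and the varied group: the difluoromethyl member gives a difluoromethyl beta-lactone, the propyl member a propyl beta-lactone.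

No lower barrier is named where the two lie within 1.0 kcal/mol; electronic energy and the level B3LYP-D3(BJ)/def2-SVP apply to every barrier here; either member's barrier starts from the separated molecules; one set of geometries, from the gas phase, serves both media. The difluoromethyl member comes to a barrier of 19.7 kcal/mol in the gas phase, the propyl member to one of 22.4 kcal/mol: the difluoromethyl member has the lower barrier, by 2.7 kcal/mol. The barriers in a conductor-like polarizable continuum model of toluene are 19.1 kcal/mol for the difluoromethyl member and 22.8 kcal/mol for the propyl member: the difluoromethyl member has the lower barrier, by 3.7 kcal/mol. The difluoromethyl member's barrier moves by -0.6 kcal/mol from the gas phase to the conductor-like model of toluene, the propyl member's by +0.4 kcal/mol; with its sign, as the propyl member's barrier less the difluoromethyl member's, the gap reads +2.7 kcal/mol and then +3.7 kcal/mol: a move of 1.0 kcal/mol. Over 458 counted pairs, made of 356 reactions of this class, 0.5 kcal/mol is the median size of a barrier's move and 0.3 kcal/mol that of a gap's; eight of ten gaps move by 0.7 kcal/mol or less; counted over the 335 pairs whose gap is called in the gas phase: the same order in the conductor-like model of toluene in 318, the other order in none, too close to call in 17; this pair is among those counted. With a further pair of the class in view, carry the gap over from the gas phase to the conductor-like model of toluene unchanged and allow 0.7 kcal/mol, which covers eight cases of ten; against a gap's 0.3 kcal/mol, a barrier's own median move is 0.5 kcal/mol: more, but not twice as much; these numbers leave aside how near the continuum model comes to the truth. This pair's gap moves by 1.0 kcal/mol, beyond the allowance of 0.7 kcal/mol; and the order stands: the lower barrier is the difluoromethyl member's in the gas phase and in the conductor-like model of toluene.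

How often such an estimate holds was counted on some computed cases of the class; for further cases it may hold less often.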